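The bonds to be made and broken in this step are named by the atom labels of the reaction as drawn: `C[C:7]1=[CH:3]CC[CH:1]=[CH:2]1.N#C[C:8]#[C:9]C#N>>C[C:7]1=[CH:2][C@@H:1]2CC[C@H:3]1[C:8](C#N)=[C:9]2C#N`. As drawn, from left to right, this step is a Diels-Alder reaction with an alkyne as the dienophile. Two bonds have to be made, C3-C8 and C1-C9, and none has to be broken outright; the four other changes are changes of bond order, at C3-C7, C2-C1, C7-C2 and C8-C9.

The diene, `C[C:7]1=[CH:3]CC[CH:1]=[CH:2]1`, is a six-membered carbon ring in which the double bonds C3-C7 and C2-C1 are joined through the single bond C7-C2. The two remaining ring positions are methylene groups, bonded to each other and closing the ring between C3 and C1. C7 carries a methyl group and no hydrogen, while C1, C2 and C3 carry one hydrogen each. The two ends of the diene therefore have different neighbours: C3 is bonded to the methyl-bearing C7, and C1 is bonded to C2.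

The dienophile, `N#C[C:8]#[C:9]C#N`, is an open chain with the triple bond C8-C9 at its centre. C8 and C9 each carry one cyano group and nothing else, so the two alkyne carbons are equivalent as drawn.

C3 bonds to C8, and C1 bonds to C9. C3-C7 and C2-C1 each drop to a single bond, C7-C2 rises to a double bond, and C8-C9 drops to a double bond. The product, `C[C:7]1=[CH:2][C@@H:1]2CC[C@H:3]1[C:8](C#N)=[C:9]2C#N`, contains every atom of both molecules in a new bicyclic skeleton: C1 and C3 are bridgeheads joined by three two-carbon bridges, one of them the pair of methylene groups. Each bridgehead keeps its hydrogen and is drawn as a stereocentre.

In this class two molecules meet at the saddle point; level, geometries and harmonic frequencies: B3LYP-D3(BJ)/def2-SVP; ideal gases, 298.15 K, 1 atm each; barriers count from the separated molecules. From electronic to Gibbs free energy a barrier adds three changes: zero-point energy, thermal enthalpy, and entropy times minus the temperature. This reaction's barrier: 8.0 kcal/mol in electronic energy, 19.4 kcal/mol in free energy; the correction is +11.4 kcal/mol. The entropy term alone comes to +10.8 kcal/mol: at the saddle point two molecules move as one unit, and free motion has turned into vibration. Four in five of 78 counted reactions of the class show a correction from +11.3 kcal/mol to +12.6 kcal/mol, median +12.2 kcal/mol; here it lies inside that range. Among these reactions a correction of +12.2 kcal/mol brought the electronic barrier to the one in free energy, within a margin of 0.9 kcal/mol, in at least four cases in five. For this reaction the sum is 20.2 kcal/mol, the computed barrier 19.4 kcal/mol: a gap of 0.8 kcal/mol, inside the margin.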